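A: Which bonds form and break in this step? `[Pd:6]<-1(<-[C:1]2N(c3c(cc(cc3C)C)C)CCN2c2c(cc(cc2C)C)C)([Br:2])([c:3]2cc([nH]c2Br)C(=O)N[C@@H]2CCc3nc(sc3C2)N)<-[CH:5](=[CH2:4]1)C(OC)=O>>[Pd:6]<-1(<-[C:1]2N(c3c(cc(cc3C)C)C)CCN2c2c(cc(cc2C)C)C)([Br:2])[C@@H:5](C(=O)OC)[CH2:4][c:3]12cc([nH]c2Br)C(=O)N[C@@H]1CCc2c(sc(N)n2)C1`

B: As drawn, C3-C4 forms, Pd6-C4 breaks and Pd6-C3 loosens.

A: What kind of step is it?

B: As drawn, the step is an insertion of an alkene into a bond between palladium and an aryl carbon.

A: What does the drawing put on the metal?

B: The ligands on Pd6 at the start include a dimesityl imidazolidinylidene carbene and bromide. Pd6 also holds C3, a ring carbon of a pyrrole, and the alkene C5-C4. C5 carries a methyl ester, and C4 carries hydrogens alone. The pyrrole carbon bonded to C3 carries a bromine, and another ring carbon carries an amide. The amide nitrogen leads to a six-membered ring fused to an aminothiazole.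

A: And the numbers?

B: The neural network potential OrbMol v2 supplied both geometries and energies.

A: What did the forecaster make of this drawing?

B: The forecaster saw the structures, the type of step, the method and a remark on the start, but no number. The forecaster read a neutral square-planar centre with the carbene opposite the alkene and the aryl next to the alkene, the geometry that migration needs. With no costly rotation left to pay, it judged the barrier moderate, though a neutral bromide complex was less electrophilic than a cationic one. It reasoned that the ester polarised the alkene and made C4 electrophilic, that the electron-rich C3 migrated there readily, and that palladium kept C5 with its stabilising ester. The strongly donating carbene, it thought, weakened back-donation (a mistake, since strong donation to the metal tends to strengthen back-donation) and loosened the alkene's hold a little, while twisting the pyrrole upright relieved the crowding from the ring bromine and the mesityl groups. It saw a carbon-carbon pi bond and a palladium-aryl bond traded for a carbon-carbon sigma bond and a palladium-alkyl bond, and it looked for clear but not extreme exothermicity, with the pyrrole ring staying weakly attached through C3. At the transition state it pictured the Pd6-C3 bond stretched only a little.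

A: Where does the calculation place the ligands?

B: The alkene starts near the plane of the other ligands, so no turn from an upright form is in the barrier. On Pd6, C3 lies opposite Br2 at the start and C5 opposite C1 at the end, and no rearranged form was examined.

A: How far has the new bond come?

B: In the first minimum C3-C4 is 2.69 Å, at the saddle point 1.95 Å, in the second minimum 1.52 Å. The guess of 2.00 Å for C3-C4 at the saddle lay 0.05 Å too long.

A: And the bond from the metal to the aryl carbon?

B: In the first minimum Pd6-C3 is 2.03 Å, at the saddle point 2.10 Å. The guess for Pd6-C3 in the transition structure, 2.12 Å, lay 0.02 Å too long.

A: What happens at the alkene?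

B: Pd6-C4 is 2.42 Å in the transition structure, against 2.36 Å in the first minimum and 2.64 Å in the second minimum. Pd6-C5 passes from 2.13 Å at the saddle to 2.05 Å in the second minimum. In the first minimum C5-C4 is 1.35 Å, at the transition state 1.43 Å, in the second minimum 1.52 Å. The angle C3-Pd6-C5 passes from 106° in the first minimum to 84° at the saddle.

A: And the other ligands?

B: Pd6-C1 runs from 2.00 Å in the first minimum to 2.04 Å at the transition state and to 2.12 Å in the second minimum. In the first minimum Pd6-Br2 is 2.53 Å, at the transition state 2.47 Å, in the second minimum 2.44 Å.

A: What holds the metal at the end?

B: In the end drawing C5 is bonded to Pd6, and C4 joins C5 to C3. At the end C3 still fills a site on Pd6, and the drawing gives this looser hold as an arrow.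

A: How does the energy run?

B: OrbMol v2 approximates ωB97M-V/def2-TZVPD, and a small network taught at this level on like steps corrected the electronic energies. The electronic energies hold no zero-point energy. Numbers mean gas-phase electronic energy, measured from the starting form. The path crosses a saddle point 12.8 kcal/mol above the start. A single starting conformer stands behind the barrier. The guess of 14.0 kcal/mol for the barrier turned out 1.2 kcal/mol too high. Counted from the start, the final form is 5.1 kcal/mol lower. The guess for end minus start, -13.0 kcal/mol, lay 7.9 kcal/mol too low. That leaves 17.9 kcal/mol for the reverse step.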